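`C/[N+:2]([O-:1])=[CH:3]/c1cccs1.CO[CH:6]=[CH2:9]`

Five atoms make up the ring in which the bonds change, O1, N2 and C3 from one partner, C6 and C9 from the other, so we write the whole reaction on the board: `C/[N+:2]([O-:1])=[CH:3]/c1cccs1.CO[CH:6]=[CH2:9]>>CO[C@H:6]1[O:1][N:2](C)[C@@H:3](c2cccs2)[CH2:9]1`. The step drawn here, read from left to right, is a 1,3-dipolar cycloaddition of a nitrone to an alkene. Let us read the left side. N2 bears the formal positive charge and the methyl group, O1 bears the formal negative charge, and C3 bears the thienyl group. On the other partner, C6 bears the methoxy group and C9 is the methylene end. Two bonds form, C3-C9 and O1-C6. C3-N2 drops to a single bond, and so does C9-C6. The transition state we are looking at is the exo one.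

How high is that saddle point above the complex of the partners? How far does the number move when we change the kind of energy, and how far when we change the level on the same geometries? We fix the setting, unless another is named: electronic energy, ωB97M-V/def2-TZVP//B3LYP-D3(BJ)/def2-SVP, the gas phase, with a barrier measured from the complex of the two partners. For this setting the calculation places the saddle point at a 20.3 kcal/mol barrier at ωB97M-V/def2-TZVP//B3LYP-D3(BJ)/def2-SVP in the gas phase, in electronic energy, above the complex of the two partners.

Now we climb the ladder of energies, one rung at a time. Zero-point energy is the next rung, with a 20.8 kcal/mol barrier at ωB97M-V/def2-TZVP//B3LYP-D3(BJ)/def2-SVP in the gas phase, in electronic energy with zero-point energy, above the complex of the two partners. At B3LYP-D3(BJ)/def2-SVP in the gas phase, electronic energy with zero-point energy in place of electronic energy moves the barrier, counted from the complex of the two partners, by 0.5 kcal/mol: the two values count as about the same. Enthalpy comes next, and the computed figure is a 19.5 kcal/mol barrier at ωB97M-V/def2-TZVP//B3LYP-D3(BJ)/def2-SVP in the gas phase, in enthalpy, above the complex of the two partners. At B3LYP-D3(BJ)/def2-SVP in the gas phase, enthalpy in place of electronic energy moves the barrier, counted from the complex of the two partners, by 0.8 kcal/mol: the two values count as about the same. Then we reach free energy, where the same saddle point carries a 24.6 kcal/mol barrier at ωB97M-V/def2-TZVP//B3LYP-D3(BJ)/def2-SVP in the gas phase, in free energy (harmonic, 1 atm), above the complex of the two partners. At B3LYP-D3(BJ)/def2-SVP in the gas phase, free energy (harmonic, 1 atm) in place of electronic energy raises the barrier, counted from the complex of the two partners, by 4.3 kcal/mol.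

The low modes deserve a word. The treatment after Grimme gives each vibration an entropy between that of a harmonic oscillator and that of a free rotor, closer to the rotor the softer the vibration, while zero-point energy and enthalpy stay harmonic. With this treatment we write a 22.9 kcal/mol barrier at ωB97M-V/def2-TZVP//B3LYP-D3(BJ)/def2-SVP in the gas phase, in free energy (low modes after Grimme, 1 atm), above the complex of the two partners. At B3LYP-D3(BJ)/def2-SVP in the gas phase, free energy (low modes after Grimme, 1 atm) in place of electronic energy raises the barrier, counted from the complex of the two partners, by 2.6 kcal/mol.

The standard state is the remaining rung. Here the harmonic treatment gives a 24.6 kcal/mol barrier at ωB97M-V/def2-TZVP//B3LYP-D3(BJ)/def2-SVP in the gas phase, in free energy (harmonic, 1 M), above the complex of the two partners. With the low modes after Grimme, the saddle point carries a 22.9 kcal/mol barrier at ωB97M-V/def2-TZVP//B3LYP-D3(BJ)/def2-SVP in the gas phase, in free energy (low modes after Grimme, 1 M), above the complex of the two partners.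

Now we keep the geometries and change the level. The barrier in electronic energy above the complex of the two partners in the gas phase, always with the saddle point and the minima on both sides as optimised at B3LYP-D3(BJ)/def2-SVP, comes to 18.4 kcal/mol at B3LYP-D3(BJ)/def2-SVP, 19.5 kcal/mol at M06-2X/6-311+G(d,p), 17.9 kcal/mol at M06-2X/6-31G(d), 19.7 kcal/mol at ωB97X-D/def2-SVP and 20.3 kcal/mol at ωB97M-V/def2-TZVP. We take the shifts one by one. With B3LYP-D3(BJ)/def2-SVP as the reference, M06-2X/6-311+G(d,p)//B3LYP-D3(BJ)/def2-SVP gives a barrier, counted from the complex of the two partners, that is 1.1 kcal/mol higher, in electronic energy in the gas phase. Next in line, with B3LYP-D3(BJ)/def2-SVP as the reference, M06-2X/6-31G(d)//B3LYP-D3(BJ)/def2-SVP moves the barrier, counted from the complex of the two partners, by no more than 0.5 kcal/mol, in electronic energy in the gas phase: the two values count as about the same. For the remaining pair, with B3LYP-D3(BJ)/def2-SVP as the reference, ωB97X-D/def2-SVP//B3LYP-D3(BJ)/def2-SVP gives a barrier, counted from the complex of the two partners, that is 1.3 kcal/mol higher, in electronic energy in the gas phase.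

Where does the step lead? It ends in the ring `CO[C@@H]1C[C@H](c2cccs2)N(C)O1`. The step has a reaction energy of -19.6 kcal/mol at B3LYP-D3(BJ)/def2-SVP in the gas phase, in electronic energy, between the minima at the two ends of the path. It also has a reaction energy of -28.7 kcal/mol at ωB97M-V/def2-TZVP//B3LYP-D3(BJ)/def2-SVP in the gas phase, in electronic energy, between the minima at the two ends of the path.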